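Question: for the step `[O:4]=[CH2:5].C[C:3](O)([OH:8])[CH3:7]>>C[C:3](O)=[O:8].[OH:4][CH2:5][CH3:7]`, which bonds change between the named atoms, and what barrier does the step carry?

C5-C7 and O4-H8 have to be made, C7-C3 and H8-O8 have to be broken. The steps of one class all share one pattern of changing bonds between the same elements; in this step a carbon-carbon bond forms, a hydrogen-oxygen bond forms, a carbon-carbon bond breaks, a hydrogen-oxygen bond breaks, a carbon-oxygen single bond becomes a double bond and a carbon-oxygen double bond becomes a single bond; the members are steps that start from two molecules, taken from a public data set and computed anew. For the class it counts which bonds change and which of them share an atom, nothing else in the molecules; no member has more than 10 non-hydrogen atoms.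

One reactant, `[CH2:5]=[O:4]`, is formaldehyde: C5 bears two hydrogens and a double bond to O4, and O4 bears no hydrogen as drawn. The other, `C[C:3]([CH3:7])(O)[OH:8]`, is the hydrate of acetone: C3 is a saturated carbon with four substituents, namely the methyl carbon C7, another methyl group, a hydroxy group and the hydroxy oxygen O8, which bears H8. C7 carries three hydrogens. Neither molecule has a formal charge. Besides the bonds named above, C3-O8 rises to a double bond and C5-O4 drops to a single bond. At the saddle point the reacting atoms C5, C7, C3, O8, H8 and O4 form a ring of six atoms. The products are `C[C:3](=[O:8])O`, acetic acid, and `[CH3:7][CH2:5][OH:4]`, ethanol. In ethanol C5 now bears C7 and is the methylene carbon, with O4 as its hydroxy oxygen bearing H8; in acetic acid C3 now bears O8 as a carbonyl oxygen and is the carboxyl carbon.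

The two barriers are taken from the separated molecules; one level serves throughout, B3LYP-D3(BJ)/def2-SVP, for geometries and harmonic frequencies too; free energies are for ideal gases at 1 atm each, 298.15 K; in this class two molecules meet at the saddle point. Three terms lead from the electronic barrier to the free energy of activation: zero-point energy, thermal enthalpy, and minus the temperature times the entropy, each as a change. This step's barrier: 51.9 kcal/mol in electronic energy, 61.0 kcal/mol in free energy; the correction is +9.1 kcal/mol. Taken alone the entropy term amounts to +11.1 kcal/mol; joining two freely moving molecules into one unit at the saddle point trades translation and rotation for vibration. The class is counted over 109 steps: their median correction is +10.8 kcal/mol, and four in five of them fall between +9.4 kcal/mol and +12.7 kcal/mol; the step told here lies under that range. On a further step of the class add 10.8 kcal/mol to the electronic barrier and keep a margin of 1.9 kcal/mol: that held in at least four of five counted steps. On this step the rule predicts 62.7 kcal/mol, the calculation finds 61.0 kcal/mol, 1.7 kcal/mol away, inside the margin; the margin is the greater distance from the median to an end of the range, so a step past the end nearer the median may still fall inside it. With the geometries unchanged, a better level, ωB97M-V/def2-TZVP, gives this step an electronic barrier of 62.1 kcal/mol.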